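Which frontier orbitals face each other when these two molecules meet? Partner A is `O=[C:4]=[C:6](Cl)Cl`, which bears C4 and C6, and partner B is `C[C:1]#[C:2]c1ccoc1`, which bears C1 and C2. The calculation places the HOMO of partner A at -6.5 eV at B3LYP-D3(BJ)/def2-SVP and the LUMO of partner A at -2.6 eV at B3LYP-D3(BJ)/def2-SVP. Partner B has the HOMO of partner B at -6.1 eV at B3LYP-D3(BJ)/def2-SVP and the LUMO of partner B at -0.3 eV at B3LYP-D3(BJ)/def2-SVP.

Which pairing of an occupied with an empty orbital lies closer? The gap from the HOMO of partner B to the LUMO of partner A at B3LYP-D3(BJ)/def2-SVP, 3.5 eV, is smaller than the gap from the HOMO of partner A to the LUMO of partner B at B3LYP-D3(BJ)/def2-SVP, 6.2 eV.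

What has to happen to the atoms? The step as drawn is `O=[C:4]=[C:6](Cl)Cl.C[C:1]#[C:2]c1ccoc1>>C[C:1]1=[C:2](c2ccoc2)[C:4](=O)[C:6]1(Cl)Cl`. The step drawn here, read from left to right, is a [2+2] cycloaddition of a ketene with an alkyne to a cyclobutenone.

On the left, C4 is doubly bonded to oxygen and to C6, and C6 bears two chlorine atoms. C1 and C2 are joined by a triple bond, with a methyl group on C1 and a furan ring on C2. Two bonds form, C6-C1 and C4-C2. The product carries a ring of four carbon atoms. C6-C4 drops to a single bond, and C2-C1 drops to a double bond. Do the two new bonds grow in step on the way to the saddle point, or has one of them come further?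

By bond order is meant the Wiberg bond order in the IAO basis, by charge the IAO charge, at B3LYP-D3(BJ)/def2-SVP. The optimised transition state has 2.78 Å for C6-C1 and 1.72 Å for C4-C2 at the transition state. The product end of the path has C6-C1 at 1.51 Å at the product end of the path and C4-C2 at 1.49 Å. At the transition state, C4-C2 is further along than C6-C1. C6-C1 has made 12% of its change in bond order at the transition state, and C4-C2 has made 56% of its change in bond order. The two old multiple bonds appear as C6-C4 with a bond order of 1.42 and C2-C1 with a bond order of 2.14.

Where between reactant and product does this point lie? The two forming bonds have made 34% of their change in bond order on average, and this is an early transition state. The calculation assigns a synchronicity of 0.36 at the transition state.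

Which partner gives electrons on the way here? Partner B has given up 0.32 e of charge at the transition state, and partner A has taken up 0.32 e of charge at the transition state.

How high is the climb to this point? Energies are given in electronic energy at ωB97M-V/def2-TZVP//B3LYP-D3(BJ)/def2-SVP in the gas phase and a barrier is counted from the separated molecules, unless something else is named. The calculation gives a 14.6 kcal/mol barrier in electronic energy above the separated molecules at ωB97M-V/def2-TZVP//B3LYP-D3(BJ)/def2-SVP in the gas phase.

What does it cost to bend each partner into shape, and what do the bent partners gain from each other? The electronic distortion energy of partner B at B3LYP-D3(BJ)/def2-SVP in the gas phase, 8.3 kcal/mol, is smaller than that of partner A, 28.6 kcal/mol. The 28.6 kcal/mol of electronic energy to distort partner A, the 8.3 kcal/mol of electronic energy to distort partner B and the electronic interaction energy of -28.7 kcal/mol between them add up to the barrier of 8.2 kcal/mol in electronic energy above the separated molecules at B3LYP-D3(BJ)/def2-SVP in the gas phase.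

Where does the step end? The whole step comes out with a reaction energy that comes to -59.5 kcal/mol in electronic energy between the separate, relaxed molecules of the two sides at ωB97M-V/def2-TZVP//B3LYP-D3(BJ)/def2-SVP in the gas phase.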